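`CC(=O)O[C:3]([CH:9]=[CH2:7])=[CH2:6].N#C[C:4]#[C:8]C#N`

Groups first, read off the drawing: an acetoxy group on C3 and a cyano group on each of C4 and C8, in `CC(=O)O[C:3]([CH:9]=[CH2:7])=[CH2:6].N#C[C:4]#[C:8]C#N>>CC(=O)O[C:3]1=[CH:9][CH2:7][C:4](C#N)=[C:8](C#N)[CH2:6]1`. As drawn, from left to right, this step is a Diels-Alder reaction with an alkyne as the dienophile.

The left-hand molecule is a diene with the carbon chain C6, C3, C9, C7: double bonds at C3-C6 and C7-C9, joined through the single bond C3-C9. C6 and C7 are its two methylene ends, each with two hydrogens and no substituent. C9 carries one hydrogen. C3 carries no hydrogen; its third neighbour is the ester oxygen, and the acetyl part lies beyond that oxygen. The two ends of this diene differ as drawn: C6 is bonded to C3, the carbon with the acetoxy group, and C7 is bonded to C9, the carbon with the hydrogen.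

The right-hand molecule is dicyanoacetylene. C4 and C8 are joined by a triple bond, and each has a cyano group as its one other neighbour, so the alkyne carries the same group on both carbons.

Two bonds form: C7-C4 and C6-C8. C7-C9 drops to a single bond, and so does C3-C6. C9-C3 rises to a double bond. C4-C8 drops from a triple bond to a double bond.

New in the product is a six-membered carbon ring. C3 keeps its acetoxy group and now bears a ring double bond to C9. C4 and C8 keep their cyano groups on the other ring double bond, and C6 and C7 are ring methylene groups.

On geometries from B3LYP-D3(BJ)/def2-SVP throughout: electronic energies in the gas phase, with barriers from the separated molecules. +0.9 kcal/mol: by so much this step's barrier moves from B3LYP-D3(BJ)/def2-SVP, 11.0 kcal/mol, to B3LYP-D3(BJ)/def2-TZVP, 11.9 kcal/mol. The class's own record, 78 steps computed alike: a median move of +2.5 kcal/mol, eight of ten from +1.6 kcal/mol to +3.1 kcal/mol: this step lies under the lower end of that span. In eight of ten or more of these steps the class's median, added to the barrier at B3LYP-D3(BJ)/def2-SVP, gave the barrier at B3LYP-D3(BJ)/def2-TZVP to within 0.9 kcal/mol: on a next step of the class computed alike allow for that much. For this step the sum is 13.5 kcal/mol and the barrier at B3LYP-D3(BJ)/def2-TZVP 11.9 kcal/mol: 1.6 kcal/mol apart, outside the allowance; without the median added the miss is 0.9 kcal/mol; this step is one of the 78 steps counted.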